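`CC(=O)/[CH:3]=[N+:8](/C)[O-:1].CC[C:2](C)=[CH2:7]`

Question: what happens to the barrier and to the transition state of this cycloaddition when the ethyl group on C2 of the alkene is exchanged for a methoxy group?

The ethyl member is drawn as `CC(=O)/[CH:3]=[N+:8](/C)[O-:1].CC[C:2](C)=[CH2:7]>>CC[C@:2]1(C)[C@H:3](C(C)=O)[N:8](C)[O:1][CH2:7]1`, and the methoxy member as `CC(=O)/[CH:3]=[N+:8](/C)[O-:1].CO[C:2](C)=[CH2:7]>>CO[C@:2]1(C)[C@H:3](C(C)=O)[N:8](C)[O:1][CH2:7]1`. In both, the nitrone `CC(=O)/[CH:3]=[N+:8](/C)[O-:1]` carries an acetyl group on C3 and a methyl group on N8, with a formal negative charge on O1. In both alkenes, C2 also carries a methyl group and C7 is the terminal methylene end. The varied group sits directly on C2, an atom that gains a bond. Two bonds form, C3-C2 and O1-C7. The product has a five-membered ring.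

From the structures one would expect the methoxy group to donate strongly through its lone pair. That donation should strengthen the interaction of the alkene with a dipole that the acetyl group would make electron-poor. The forecaster also reasoned that the donor would put its largest coefficient on C7, and that C7 would prefer to attack C3. It reasoned that the pairing of C3 with C2 would waste part of the orbital gain. The methoxy group was thought to be the smaller group at C2. The forecaster concluded that electron-richness and small size would outweigh the mismatch. It expected the methoxy member to have the lower barrier by a limited margin.

Unless something else is named, barriers are counted from the separated molecules and given in electronic energy, in the gas phase, at ωB97M-V/def2-TZVP//B3LYP-D3(BJ)/def2-SVP. On the direction of the effect, the blind forecast that the methoxy member would have the lower barrier does not hold: the barrier in electronic energy above the separated molecules at ωB97M-V/def2-TZVP//B3LYP-D3(BJ)/def2-SVP in the gas phase for the methoxy member, 24.1 kcal/mol, is higher than that for the ethyl member, 18.2 kcal/mol. The blind forecast of 1.5 kcal/mol for the gap by which the methoxy member would lie below the other, both barriers taken in electronic energy above the separated molecules at ωB97M-V/def2-TZVP//B3LYP-D3(BJ)/def2-SVP in the gas phase, came out 7.4 kcal/mol too large. In the calculation, the barrier in electronic energy above the separated molecules at ωB97M-V/def2-TZVP//B3LYP-D3(BJ)/def2-SVP in the gas phase of the ethyl member lies 5.9 kcal/mol below that of the methoxy member.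

Both transition states are endo, with the acetyl carbonyl group s-trans to the reacting C3-N8 double bond, and the reacting atoms form a ring of five atoms. Endo and exo go by the alkene's methyl group here, and not by the group that is varied. The bond to ask about at the substituted atom is C3-C2. Here, C3-C2 at the transition state of the methoxy member, 2.28 Å, is longer than that bond at the transition state of the ethyl member, 2.22 Å. The other forming bond is O1-C7, and the optimised structures show an O1-C7 distance of 2.00 Å at the transition state of the ethyl member and an O1-C7 distance of 1.97 Å at the transition state of the methoxy member.

How far have the two bonds come? Bond orders are Wiberg bond orders in the IAO basis, at B3LYP-D3(BJ)/def2-SVP. On this measure, the mean share of their change in bond order that the two forming bonds have made at the transition state of the methoxy member, 42%, and that at the transition state of the ethyl member, 42%, are about the same. For the ethyl member taken alone, O1-C7 and C3-C2 are about equally far along at the transition state of the ethyl member. How evenly do the bonds change? The computed values are a synchronicity of 0.95 at the transition state of the ethyl member and a synchronicity of 0.90 at the transition state of the methoxy member. As to the position on the path, the transition state is central in both members.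

Where does the step end? At the product side, the reaction energy in electronic energy between the separate, relaxed molecules of the two sides at ωB97M-V/def2-TZVP//B3LYP-D3(BJ)/def2-SVP in the gas phase for the ethyl member, -29.3 kcal/mol, is lower than that for the methoxy member, -25.6 kcal/mol.

For comparison, the barrier in electronic energy above the separated molecules at B3LYP-D3(BJ)/def2-SVP in the gas phase for the ethyl member, 13.2 kcal/mol, is lower than that for the methoxy member, 17.8 kcal/mol.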